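The bonds to be made and broken can be read from the drawn reaction, `C[N+:7](=[CH2:6])[N-:5]C(=O)C(F)(F)F.C[C:2](C)=[CH2:4]>>C[N:7]1[CH2:6][C:2](C)(C)[CH2:4][N:5]1C(=O)C(F)(F)F`. As drawn, from left to right, this step is a 1,3-dipolar cycloaddition of an azomethine imine to an alkene. Two bonds form, C6-C2 and N5-C4, and none breaks. C6-N7 drops to a single bond, and C2-C4 drops to a single bond. The azomethine imine `[CH2:6]=[N+:7](C)[N-:5]C(=O)C(F)(F)F` has a chain of three reacting-end and central atoms, C6, N7 and N5. N7 stands in the middle, bears a methyl group and carries the formal positive charge. N5 carries the formal negative charge and bears a trifluoroacetyl group, bonded through its carbonyl carbon. C6 is a methylene end. The alkene `[CH2:4]=[C:2](C)C` joins C4, a second methylene end, to C2, which bears two methyl groups. In the product `C[N:7]1[CH2:6][C:2](C)(C)[CH2:4][N:5]1C(=O)C(F)(F)F`, the atoms N7, C6, C2, C4 and N5 make up a five-membered ring, and neither nitrogen carries a formal charge. All barriers rest on electronic energies from B3LYP-D3(BJ)/def2-SVP; a barrier is counted from the separated molecules; the geometries are those optimised in the gas phase, and a solvent model enters by single-point energies on them. This step's barrier stands at 8.4 kcal/mol in the gas phase and at 11.2 kcal/mol in a conductor-like polarizable continuum model of acetonitrile: a change of +2.8 kcal/mol. Looking at all 221 counted steps of this class, the same change of medium shifts the barrier by +3.0 kcal/mol in the median, and by +1.4 kcal/mol to +5.1 kcal/mol in eight of ten; this step, itself counted, lies within that span. As for a further step of this class, the class's rule gives that step's barrier in the conductor-like model of acetonitrile as the one in the gas phase plus 3.0 kcal/mol; the margin that goes with the estimate is 2.1 kcal/mol (so far does the span reach from its median); the margin is on the shift alone, not on how true the continuum model is; more than half of the median shift is margin here (2.1 kcal/mol of 3.0 kcal/mol): the direction carries to a further step, the size much less so. With this step's own numbers the rule reads 8.4 kcal/mol plus 3.0 kcal/mol, or 11.4 kcal/mol; the calculation in the conductor-like model of acetonitrile gives 11.2 kcal/mol, so that 0.2 kcal/mol lies between the two, inside the margin; had nothing been added, 2.8 kcal/mol would lie between the two.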